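`[CH:8]#[CH:3].C1CC1O[BH:9]OC1CC1>>C1CC1O[B:9](OC1CC1)[CH:8]=[CH2:3]`

`[CH:8]#[CH:3].c1ccc(O[BH:9]Oc2ccccc2)cc1>>c1ccc(O[B:9](Oc2ccccc2)[CH:8]=[CH2:3])cc1`

As drawn, from left to right, either reaction is a hydroboration of an alkyne by a free monomeric borane, boron and hydrogen adding to one side over four centres.

In the cyclopropyl member and the phenyl member alike, the alkyne is ethyne, with C8 and C3 joined by a triple bond and one hydrogen on each carbon. Both boranes are built on one plan: B9 is a three-coordinate boron carrying one hydrogen, H9, and two oxygen atoms, and each oxygen carries one further group. The bond changes are common to the two reactions. The C8-B9 bond forms, which attaches boron to one alkyne carbon; the C3-H9 bond forms, which places the hydrogen on the other; and the B9-H9 bond breaks. C8-C3 is drawn as a triple bond on the left and as a double bond on the right.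

The one change lies in the group on oxygen. The cyclopropyl member has a cyclopropyl group on each oxygen, a saturated ring of three carbons. The phenyl member has a phenyl group on each oxygen, a benzene ring of six carbons. Each borane carries its group twice, further off from the reacting atoms: the oxygen is bonded directly to B9, and the group stands on that oxygen. In each product, B9 keeps both oxygen substituents and holds a vinyl group through C8; C8 carries one hydrogen, and C3 carries two, one of them the former H9. The cyclopropyl member gives the vinyl borane with two cyclopropyloxy groups, the phenyl member the one with two phenoxy groups.

One set of geometries, from B3LYP-D3(BJ)/def2-SVP, serves both levels; either member's barrier starts from the separated molecules; two barriers that lie 1.0 kcal/mol or less apart count as too close to call; electronic energy and the gas phase apply to every barrier here.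

The cyclopropyl member comes to a barrier of 31.9 kcal/mol at M06-2X/def2-TZVP, the phenyl member to one of 26.4 kcal/mol: the phenyl member has the lower barrier, by 5.5 kcal/mol.

The cyclopropyl member's barrier stands at 31.6 kcal/mol and the phenyl member's at 25.9 kcal/mol at ωB97M-V/def2-TZVP; the phenyl member's is the lower by 5.7 kcal/mol.

Set against M06-2X/def2-TZVP, ωB97M-V/def2-TZVP moves the cyclopropyl member's barrier by -0.3 kcal/mol and the phenyl member's by -0.5 kcal/mol; with its sign, as the phenyl member's barrier less the cyclopropyl member's, the gap reads -5.5 kcal/mol and then -5.7 kcal/mol: a move of 0.2 kcal/mol.

Over 44 counted pairs, made of 38 reactions of this class, a gap moves by 0.2 kcal/mol in the median where a barrier moves by 0.3 kcal/mol (sizes alone), and by 0.4 kcal/mol or less in eight pairs of ten; where the gap is called at M06-2X/def2-TZVP, in 26 pairs, the order holds at ωB97M-V/def2-TZVP in 23, turns in none and is too close to call in 3; the count takes in this pair too.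

With a further pair of the class in view, the estimate of the gap at ωB97M-V/def2-TZVP is the gap at M06-2X/def2-TZVP, to within 0.4 kcal/mol in eight cases of ten; the barriers themselves move somewhat further: 0.3 kcal/mol in the median against 0.2 kcal/mol, less than twice as far; how true either level is lies outside these numbers.

This pair's own move of the gap, 0.2 kcal/mol, lies within the 0.4 kcal/mol that covers eight cases of ten; the pair's order holds: the phenyl member has the lower barrier at M06-2X/def2-TZVP and at ωB97M-V/def2-TZVP.

How often such an estimate holds was counted on some computed cases of the class; for further cases it may hold less often.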